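Look at this step with me: `C[CH:4](C)/[N+:8](=C/O)[O-:7]>>C[CH:4](C)[O:7]/[N:8]=C\O`.

The forecaster pictured the isopropyl carbon migrating from nitrogen to oxygen, with the nitrogen-oxygen bond as the fulcrum of the move.

Now read the drawing for yourself. In the reactant, C4 carries two methyl groups and is bonded to N8. N8 bears a formal positive charge and a double bond to a carbon with a hydroxyl group, and O7 bears a formal negative charge. In the product, C4 is bonded to O7, O7 is bonded to N8, and neither formal charge remains. So C4-N8 breaks and C4-O7 forms, while N8 and O7 stay bonded to each other.

What kind of transition state do you get from that? The forecaster reasoned that a suprafacial shift of a saturated carbon across a sigma bond should be orbitally unfavourable. The forecaster thought the shift would pass through something like an ion pair, with C4 electron-deficient and the nitrogen-oxygen fragment carrying the negative charge.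

And those two methyl groups on C4, what are they for? The forecaster expected them to support a developing cationic centre and to make the shift easier. How much would that help? The forecaster argued that the barrier should still be governed by a full carbon-nitrogen single bond breaking, since the forming bond could only be partial in such a geometry.

Where would C4 sit at the top of the climb? The forecaster pictured it roughly above the middle of the nitrogen-oxygen bond. The forecaster expected both partial bonds to be long and nearly equal, with the migrating carbon flattened out. The forecaster judged that such matched partial bonds should make the transition state central.

Let us turn to the calculation and take the energy first. Barriers are counted from the minimum at the reactant end of the path; unless something else is named they are given in electronic energy, in the gas phase, at ωB97M-V/def2-TZVP//B3LYP-D3(BJ)/def2-SVP.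

How high is the climb? The calculation arrives at a barrier in electronic energy above the minimum at the reactant end of the path at ωB97M-V/def2-TZVP//B3LYP-D3(BJ)/def2-SVP in the gas phase that comes to 64.8 kcal/mol. The blind forecast of 38.0 kcal/mol for the barrier in electronic energy above the minimum at the reactant end of the path at ωB97M-V/def2-TZVP//B3LYP-D3(BJ)/def2-SVP in the gas phase was 26.8 kcal/mol too low.

The whole step comes with a -11.7 kcal/mol reaction energy in electronic energy between the minima at the two ends of the path at ωB97M-V/def2-TZVP//B3LYP-D3(BJ)/def2-SVP in the gas phase.

What does the path look like between its ends? The path has a single stage, and its saddle point carries a single imaginary frequency of 800i cm-1. Which bonds move in that mode? C4-O7 makes up 42% of the stretching of the two forming and breaking bonds in the imaginary mode, and C4-N8 makes up 58% of the stretching of the two forming and breaking bonds in the imaginary mode.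

Now the lengths, one bond at a time. Take the breaking bond. The optimised structures give C4-N8 measuring 1.50 Å at the reactant end of the path and C4-N8 measuring 1.91 Å at the transition state. The forecast of 2.05 Å for C4-N8 was 0.14 Å too long, which counts as a hit.

The forming bond shows C4-O7 measuring 1.44 Å at the product end of the path and C4-O7 measuring 2.03 Å at the transition state. The forecast of 2.10 Å for C4-O7 was 0.07 Å too long, which counts as a hit.

Lengths are one view of a bond, and you can add two more measures. A word on terms: by bond order is meant the Wiberg bond order in the IAO basis, by charge the IAO charge, at B3LYP-D3(BJ)/def2-SVP.

Look at the three reacting atoms in turn. For the migrating carbon you have a charge of 0.00 e on C4 at the reactant end of the path and a charge of 0.16 e on C4 at the transition state. For the nitrogen you have a charge of 0.23 e on N8 at the reactant end of the path and a charge of -0.06 e on N8 at the transition state. The oxygen shows a charge of -0.54 e on O7 at the reactant end of the path and a charge of -0.51 e on O7 at the transition state.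

How far have the two bonds come, then? You find a bond order of 0.32 for C4-O7 and a bond order of 0.40 for C4-N8. C4-O7 stands at 29% of its change in bond order, while C4-N8 stands at 56% of its change in bond order. C4-N8 is further along than C4-O7 at the transition state. The two forming and breaking bonds have made 43% of their change in bond order on average at the transition state.

And the overall position of the saddle point on the path? The blind forecast that the transition state would be central holds: the saddle point is central.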